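In `CC(C)(C)[C@@H]1C[C@:2]2(C)[N:8]=[N:7][C@H:5]1[N:1]=[N:6]2>>CC(C)(C)[C@@H]1C[C:2](C)=[N:8][N:7]=[CH:5]1.[N:1]#[N:6]` two bonds have to break, C2-N6 and N1-C5, and none has to be made between atoms that stand apart. The step drawn here, read from left to right, is a retro-Diels-Alder loss of dinitrogen from the bicyclic adduct of an azine and an alkene. The reactant is a cage of six-membered rings: bridgehead carbons C2 and C5 are linked by three bridges of two atoms each. One bridge is N1 and N6, joined by a double bond; another is N8 and N7, also joined by a double bond; the third is a pair of carbons, a methylene next to C2 and, next to C5, a ring carbon carrying a tert-butyl group. C2 also bears a methyl group and C5 a hydrogen. Loss of the N1-N6 bridge frees dinitrogen, in which N1 and N6 are triply bonded. C2-N8 rises to a double bond, C5-N7 rises to a double bond, and N7-N8 drops to a single bond. The new molecule is a six-membered ring holding two carbon-nitrogen double bonds joined through that nitrogen-nitrogen single bond, with the methyl group on the C2 end and the hydrogen on the C5 end. Electronic energies in the gas phase, barriers from the reactant at its lowest located minimum; both levels on geometries from B3LYP-D3(BJ)/def2-SVP. Between B3LYP/def2-SVP and B3LYP-D3(BJ)/def2-SVP this step's barrier moves by +0.3 kcal/mol: from 9.0 kcal/mol to 9.3 kcal/mol. Over 376 steps of the class, computed alike, that change has a median of +0.3 kcal/mol; its middle eight tenths run from +0.1 kcal/mol to +0.6 kcal/mol: this step lies inside that span. A small median move, +0.3 kcal/mol: the allowance is what to mind; for a next step of this class computed alike, add the class's median to its barrier at B3LYP/def2-SVP and allow 0.3 kcal/mol either way for the barrier at B3LYP-D3(BJ)/def2-SVP: it held in eight of ten or more of these steps. This step's own barriers, 9.0 kcal/mol at B3LYP/def2-SVP and 9.3 kcal/mol at B3LYP-D3(BJ)/def2-SVP, differ by 0.3 kcal/mol; once the median is added the distance is 0.0 kcal/mol (the sum: 9.3 kcal/mol): within the allowance. This step is one of the 376 steps counted.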